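Notes to self on what "the barrier" means for one cycloaddition. Start from the drawings. The furan `Cl[c:1]1o[cH:2][cH:5][cH:8]1` carries a chlorine on C1, next to the ring oxygen; C2, on the other side of that oxygen, carries only hydrogen. The aldehyde `C1CC1[CH:4]=[O:3]` has a cyclopropyl ring on C4. In the product `Cl[C@:1]12O[C@H:2]([CH:5]=[CH:8]1)[C@@H:4](C1CC1)[O:3]2` the new bonds are C2-C4 and C1-O3, so C1 ends up bonded to chlorine and to two oxygens. At the exo transition state the reacting atoms make a ring of six atoms.

The forecaster reasoned that the furan would be a poor diene, since it would have to give up the stabilisation of its ring. It reasoned that the carbonyl pi bond would be a reluctant partner. Chlorine on C1 was expected to help slightly. The forecaster concluded that the barrier should be that of an unactivated addition onto a furan. For the reaction energy, the forecaster argued that these losses should roughly cancel the gain of two sigma bonds, and it expected a result somewhat on the unfavourable side.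

Convention for everything below: the level is ωB97M-V/def2-TZVP//B3LYP-D3(BJ)/def2-SVP in the gas phase and the energies are given in electronic energy, unless something else is named; a barrier is counted from the separated molecules. With that fixed, the saddle point has a 27.0 kcal/mol barrier in electronic energy above the separated molecules at ωB97M-V/def2-TZVP//B3LYP-D3(BJ)/def2-SVP in the gas phase. On the height of the climb: the blind forecast of 31.0 kcal/mol for the barrier in electronic energy above the separated molecules at ωB97M-V/def2-TZVP//B3LYP-D3(BJ)/def2-SVP in the gas phase was 4.0 kcal/mol too high. The blind forecast of 3.0 kcal/mol for the reaction energy in electronic energy between the separate, relaxed molecules of the two sides at ωB97M-V/def2-TZVP//B3LYP-D3(BJ)/def2-SVP in the gas phase was 1.4 kcal/mol too high, which counts as a hit.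

Now the kinds of energy, one at a time. With vibrations included, going from electronic energy to electronic energy with zero-point energy at B3LYP-D3(BJ)/def2-SVP in the gas phase raises the barrier, counted from the separated molecules, by 1.3 kcal/mol. For the thermal step, going from electronic energy to enthalpy at B3LYP-D3(BJ)/def2-SVP in the gas phase moves the barrier, counted from the separated molecules, by 0.4 kcal/mol, which counts as about the same. The free energy of activation is the free energy of the saddle point minus that of the starting molecules, at a stated temperature and standard state. The harmonic version comes out as a 41.6 kcal/mol barrier in free energy (harmonic, 1 atm) above the separated molecules at ωB97M-V/def2-TZVP//B3LYP-D3(BJ)/def2-SVP in the gas phase. Changing only the treatment of the low modes, I get a 42.0 kcal/mol barrier in free energy (low modes after Grimme, 1 atm) above the separated molecules at ωB97M-V/def2-TZVP//B3LYP-D3(BJ)/def2-SVP in the gas phase. Changing the standard state as well leaves a 40.1 kcal/mol barrier in free energy (low modes after Grimme, 1 M) above the separated molecules at ωB97M-V/def2-TZVP//B3LYP-D3(BJ)/def2-SVP in the gas phase.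

Last, the level of theory on fixed geometries: keeping the structures of the saddle point and of the minima on both sides as B3LYP-D3(BJ)/def2-SVP gave them, the barrier in electronic energy above the separated molecules in the gas phase is 26.3 kcal/mol at B3LYP-D3(BJ)/def2-SVP, 29.3 kcal/mol at B3LYP-D3(BJ)/def2-TZVP, 27.4 kcal/mol at M06-2X/6-311+G(d,p), 26.1 kcal/mol at M06-2X/6-31G(d) and 27.0 kcal/mol at ωB97M-V/def2-TZVP. For the basis set change within one functional, set against B3LYP-D3(BJ)/def2-SVP, B3LYP-D3(BJ)/def2-TZVP//B3LYP-D3(BJ)/def2-SVP raises the barrier, counted from the separated molecules, by 3.0 kcal/mol, both in electronic energy in the gas phase.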